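`[N-:8]=[N+:6]=[O:1].C[C:3]#[C:4]Cc1ccccc1`

Five atoms make up the ring in which the bonds of this case change: O1, N6 and N8 from nitrous oxide, C3 and C4 from the alkyne. The reaction as drawn is `[N-:8]=[N+:6]=[O:1].C[C:3]#[C:4]Cc1ccccc1>>C[c:3]1[n:8][n:6][o:1][c:4]1Cc1ccccc1`. As drawn, from left to right, this step is a 1,3-dipolar cycloaddition of nitrous oxide to an alkyne. Nitrous oxide, `[N-:8]=[N+:6]=[O:1]`, is a chain of three atoms with N6 in the middle, N8 at one terminus and O1 at the other. The alkyne, `C[C:3]#[C:4]Cc1ccccc1`, holds C3 and C4 in its triple bond; C3 carries a methyl group and C4 a benzyl group, whose six-membered ring is drawn alike on both sides of the arrow. In the product, `C[c:3]1[n:8][n:6][o:1][c:4]1Cc1ccccc1`, the five atoms stand in one ring in the sequence C3, N8, N6, O1, C4, and the methyl and benzyl groups remain on C3 and C4. Two bonds form, O1-C4 and N8-C3, and each joins a terminus of the three-atom chain to an alkyne carbon. O1-N6, N6-N8 and C4-C3 are present on both sides of the arrow and stay within the ring. The structures alone leave open how high the path climbs and where its transition state stands.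

For the numbers below, unless something else is named, an energy here is an electronic energy at B3LYP-D3(BJ)/def2-SVP in the gas phase, and a barrier is counted from the complex of the two partners. Throughout, charges are IAO charges and bond orders are Wiberg bond orders in the IAO basis. The path runs in one stage. Two pairs of atoms deserve attention on the way, O1 with C4 and N8 with C3. For these pairs, at 3% of the stretch of the path in which the bonds change the electronic energy at B3LYP-D3(BJ)/def2-SVP in the gas phase is 19.6 kcal/mol above the complex of the two partners, with O1-C4 at 2.42 Å (bond order 0.07), N8-C3 at 2.39 Å (0.08).

Where does the transition state lie? The transition state lies at 31% of the stretch of the path in which the bonds change. There the same pairs, O1 with C4 and N8 with C3, are again the atoms to read: at 31% of the stretch of the path in which the bonds change the electronic energy at B3LYP-D3(BJ)/def2-SVP in the gas phase is 27.7 kcal/mol above the complex of the two partners, with O1-C4 at 2.18 Å (bond order 0.26), N8-C3 at 2.05 Å (0.36). How high is this point? The calculation gives a barrier of 27.7 kcal/mol at B3LYP-D3(BJ)/def2-SVP in the gas phase, in electronic energy, above the complex of the two partners. Beside it stands a barrier of 31.6 kcal/mol at ωB97M-V/def2-TZVP//B3LYP-D3(BJ)/def2-SVP in the gas phase, in electronic energy, above the complex of the two partners. How far have the two forming bonds come, on average, at the transition state? At the transition state the two forming bonds stand, on average, at 26% of their change in bond order; under 40% counts as early and over 60% as late, so it is early; the per cent of the stretch measures something else, the place on the way.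

Toward the product side of the path, what do O1-C4 and N8-C3 look like? At 98% of the stretch of the path in which the bonds change the electronic energy at B3LYP-D3(BJ)/def2-SVP in the gas phase is 29.6 kcal/mol below the complex of the two partners, with O1-C4 at 1.43 Å (bond order 1.06), N8-C3 at 1.41 Å (1.18). From the point at 98% of that stretch the energy has 11.2 kcal/mol yet to fall to the minimum at the product end of the path. The step as a whole has a reaction energy of -40.8 kcal/mol at B3LYP-D3(BJ)/def2-SVP in the gas phase, in electronic energy, between the minima at the two ends of the path.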